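`COC[C:9]1([C:1](=O)[N:3]=[N+:4]=[N-:2])CC1>>COC[C:9]1([N:3]=[C:1]=O)CC1.[N:4]#[N:2]`

`O=[C:1]([N:3]=[N+:4]=[N-:2])[C:9]1(c2ccccc2)CC1>>[N:2]#[N:4].O=[C:1]=[N:3][C:9]1(c2ccccc2)CC1`

Read from left to right, both reactions drawn here are of one class: each is a Curtius rearrangement.

Same in both the methoxymethyl member and the phenyl member: each reactant is an acyl azide on a small carbocycle. Each holds a three-membered carbon ring. One ring carbon, C9, bears the carbonyl carbon C1, and C1 carries the oxygen and the azide chain, with N3 bonded to C1, then N4, then the terminal N2. The bond changes are identical in the two reactions. C9-C1 breaks and C9-N3 forms, so the ring carbon ends up on nitrogen in place of carbon. N3-N4 breaks. C1-N3 rises to a double bond. N4 and N2 leave with N4-N2 as a triple bond. The ring bonds are untouched as drawn.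

The one change is the other substituent on C9. In the methoxymethyl member it is a methylene joined to a methoxy oxygen. In the phenyl member it is a benzene ring attached through one of its carbons. In both, this group sits directly on C9, an atom that loses one bond and gains another. Each reaction gives dinitrogen and a cyclopropyl isocyanate that keeps its group on C9.

Each structure is the one optimised in the gas phase, with the solvent model added by a single-point calculation; two barriers that lie 1.0 kcal/mol or less apart count as too close to call; all barriers here are electronic energies from one level, B3LYP-D3(BJ)/def2-SVP; both members' barriers are counted from the reactant at its lowest located minimum.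

In the gas phase the calculation gives 41.2 kcal/mol for the methoxymethyl member and 38.3 kcal/mol for the phenyl member: the phenyl member has the lower barrier, by 2.9 kcal/mol.

In a conductor-like polarizable continuum model of acetonitrile the barrier is 38.8 kcal/mol for the methoxymethyl member and 37.2 kcal/mol for the phenyl member; between the two lies a gap of 1.6 kcal/mol, the phenyl member being the lower.

Going from the gas phase to the conductor-like model of acetonitrile, the barrier of the methoxymethyl member moves by -2.4 kcal/mol, that of the phenyl member by -1.1 kcal/mol; the phenyl member's barrier less the methoxymethyl member's makes a gap of -2.9 kcal/mol before the change and of -1.6 kcal/mol after, a move of 1.3 kcal/mol.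

Among 238 counted pairs that 183 reactions of the class form, the sizes of the moves have these medians: 1.4 kcal/mol for a barrier, 0.3 kcal/mol for a gap; for eight of ten gaps the move is 0.7 kcal/mol or less; of the 100 pairs whose gap is called in the gas phase, the order in the conductor-like model of acetonitrile is the same in 85, the reverse in none and too close to call in 15; this pair is one of those counted.

For a further pair of this class, the gap in the gas phase stands for the gap in the conductor-like model of acetonitrile, give or take 0.7 kcal/mol in eight cases of ten; the barriers themselves move at least twice as far: 1.4 kcal/mol in the median against 0.3 kcal/mol; these numbers are on the change of medium alone, not on how true the continuum model is.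

With 1.3 kcal/mol, the move of this pair's gap lies beyond the allowance of 0.7 kcal/mol; the order of the two holds, with the phenyl member the lower in the gas phase as in the conductor-like model of acetonitrile.

How often such an estimate holds was counted on some computed cases of the class; for further cases it may hold less often.

The gas-phase barriers are better taken from ωB97M-V/def2-TZVP, which on the same geometries gives 32.3 kcal/mol for the methoxymethyl member and 30.6 kcal/mol for the phenyl member. In acetonitrile, by the same solvent shifts as above, they become 29.9 kcal/mol for the methoxymethyl member and 29.5 kcal/mol for the phenyl member, so there the two barriers are too close to rank.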